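`[CH:8]#[N+:7][CH2-:5].CC(=O)O[CH:1]=[C:3](C)C`

Hydrogens are all that C8 and C5 carry beyond their bonds to N7 in `[CH:8]#[N+:7][CH2-:5].CC(=O)O[CH:1]=[C:3](C)C>>CC(=O)O[C@@H:1]1[CH2:5][N:7]=[CH:8][C:3]1(C)C`, whereas C1 bears an acetate oxygen and C3 bears two methyl groups. The step drawn here, read from left to right, is a 1,3-dipolar cycloaddition of a nitrile ylide to an alkene.

The ylide `[CH:8]#[N+:7][CH2-:5]` is a chain of three heavy atoms, C8, N7 and C5. As drawn, C8 is a terminal carbon with one hydrogen, joined to N7 by a triple bond. N7 carries the formal positive charge, and C5 is a methylene end with the formal negative charge. The alkene `CC(=O)O[CH:1]=[C:3](C)C` has its double bond between C1 and C3. C1 carries one hydrogen and the oxygen of the acetate group, and C3 carries its two methyl groups and no hydrogen. The two ends of this double bond therefore differ as drawn: one holds oxygen and hydrogen, the other holds two carbons.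

Two bonds form between the molecules. C8-C3 forms, joining the hydrogen-bearing end of the ylide to the dimethyl carbon. C5-C1 forms, joining the methylene end to the oxygen-bearing carbon. C3-C1 drops to a single bond. The acetate group stands outside these changes: its carbonyl and its link to C1 are drawn alike on both sides of the arrow.

The product `CC(=O)O[C@@H:1]1[CH2:5][N:7]=[CH:8][C:3]1(C)C` holds a new ring of five atoms with a carbon-nitrogen double bond, where the ylide had its triple bond, and the drawing shows no formal charges. C3 is now a quaternary carbon, and C1 is a stereocentre drawn with a defined configuration.

Both barriers count from the separated molecules, at B3LYP-D3(BJ)/def2-SVP, with geometries and harmonic frequencies of that level, as ideal gases at 298.15 K and 1 atm each; in this class two molecules meet at the saddle point. The Gibbs free energy of activation is the electronic barrier plus the changes in zero-point energy and thermal enthalpy, plus the entropy term, which is minus the temperature times the change in entropy. A correction of +13.3 kcal/mol leads from 8.0 kcal/mol in electronic energy to 21.3 kcal/mol in free energy. By itself the entropy term is +12.6 kcal/mol: two molecules that moved freely are one unit at the saddle point, and that motion is now vibration. In the 104 reactions counted for this class the median correction is +13.2 kcal/mol, four in five from +12.6 kcal/mol to +13.8 kcal/mol; here it lies inside that range. Adding 13.2 kcal/mol to the electronic barrier of each of these reactions gave the one in free energy to within 0.6 kcal/mol in at least four cases in five: the margin to keep. This reaction's own sum, 21.2 kcal/mol, misses the computed 21.3 kcal/mol by 0.1 kcal/mol: inside the margin.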